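`O=C[C:8]([CH:6]=[CH2:4])=[CH2:2].c1csc([CH:7]=[O:3])c1>>O=C[C:8]1=[CH:6][CH2:4][C@H:7](c2cccs2)[O:3][CH2:2]1`

`C[C:8]([CH:6]=[CH2:4])=[CH2:2].c1csc([CH:7]=[O:3])c1>>C[C:8]1=[CH:6][CH2:4][C@H:7](c2cccs2)[O:3][CH2:2]1`

The two reactions drawn here belong to one class: read from left to right, each is a hetero-Diels-Alder reaction of a diene with a heterodienophile.

One group changes between the two drawings: the formyl member has a formyl group on C8 of its diene, and the methyl member has a methyl group on that same carbon. The methyl member's diene is isoprene. In each member the diene chain runs C2, C8, C6, C4, with double bonds at C8-C2 and C4-C6. The partner is the same in both: an aldehyde whose carbon, C7, is double-bonded to O3 and attached to the thiophene ring at the carbon next to sulfur. Two new bonds form, C4-C7 and C2-O3, and no bond breaks. C7-O3, C8-C2 and C4-C6 each drop to a single bond, and C6-C8 rises to a double bond. The changed group sits on C8, which forms no new bond itself. C8 is next to C2, which does form one. Each product is a six-membered ring of C2, O3, C7, C4, C6 and C8, containing one oxygen and a double bond at C6-C8. The thiophene ring is carried on C7, a stereocentre as drawn, and the formyl or methyl group remains on C8.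

Gaps of 1.0 kcal/mol or less are left uncalled; no structure is optimised anew for either level: the geometries are those of B3LYP-D3(BJ)/def2-SVP; every barrier below is an electronic energy in the gas phase; either member's barrier starts from the separated molecules.

At B3LYP/def2-SVP the barrier is 26.9 kcal/mol for the formyl member and 32.3 kcal/mol for the methyl member; between the two lies a gap of 5.4 kcal/mol, the formyl member being the lower.

The barriers at B3LYP-D3(BJ)/def2-SVP are 16.5 kcal/mol for the formyl member and 22.7 kcal/mol for the methyl member: the two lie 6.2 kcal/mol apart, and the formyl member has the lower barrier.

The formyl member's barrier moves by -10.4 kcal/mol from B3LYP/def2-SVP to B3LYP-D3(BJ)/def2-SVP, the methyl member's by -9.6 kcal/mol: the gap (the methyl member's barrier less the formyl member's) goes from +5.4 kcal/mol to +6.2 kcal/mol and so moves by 0.8 kcal/mol.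

For the 509 pairs counted in this class, which 516 reactions make up, barriers move by 7.2 kcal/mol in the median, gaps by 0.3 kcal/mol, each taken without its sign; in eight of ten pairs the gap moves by 0.8 kcal/mol at most; where the gap is called at B3LYP/def2-SVP, in 349 pairs, the order holds at B3LYP-D3(BJ)/def2-SVP in 322, turns in 2 and is too close to call in 25; the count holds this pair too.

For a further pair of this class, the gap at B3LYP/def2-SVP stands for the gap at B3LYP-D3(BJ)/def2-SVP, give or take 0.8 kcal/mol in eight cases of ten; a single barrier is another matter: its median move, 7.2 kcal/mol, is at least twice the gap's, 0.3 kcal/mol; what is counted is how the change of level carries through a pair, not the error of either level.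

Worked on this pair: a move of 0.8 kcal/mol, within the 0.8 kcal/mol that eight of ten keep; the formyl member has the lower barrier at B3LYP/def2-SVP and at B3LYP-D3(BJ)/def2-SVP alike: the order holds.

How often such an estimate holds was counted on some computed cases of the class; for further cases it may hold less often.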